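`[CH2:1]=[S+:4][O-:3].CO[CH:7]=[CH2:2]>>CO[C@H:7]1[CH2:1][S:4][O:3][CH2:2]1`

`[CH2:1]=[S+:4][O-:3].COC(=O)[CH:7]=[CH2:2]>>COC(=O)[C@H:7]1[CH2:1][S:4][O:3][CH2:2]1`

The two reactions drawn here belong to one class: read from left to right, each is a 1,3-dipolar cycloaddition of a sulfine (a thiocarbonyl oxide) to an alkene.

Same in both: the sulfine, with C1 double-bonded to S4 and O3 singly bonded to S4, the plus charge drawn on S4 and the minus on O3. Same too: an alkene with a C7-C2 double bond, C2 being its methylene end. Two bonds form, C1-C7 and O3-C2. No bond breaks as drawn; C1-S4 drops to a single bond, and C7-C2 drops to a single bond. The one difference sits on C7, an atom of the new bond C1-C7: the methoxy member has a methoxy group there, joined through its oxygen, and the methoxycarbonyl member has a methoxycarbonyl group, joined through its carbonyl carbon. Each product is a saturated, uncharged five-membered ring running C1, S4, O3, C2, C7, with sulfur bonded to oxygen and the member's group still on C7.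

A barrier means, for both members, the height above the separated molecules; which barrier is the lower is said only for gaps over 1.0 kcal/mol; the numbers compared are electronic energies in the gas phase; both levels use one set of geometries, optimised at B3LYP-D3(BJ)/def2-SVP.

The methoxy member's barrier stands at 22.5 kcal/mol and the methoxycarbonyl member's at 14.5 kcal/mol at B3LYP/def2-SVP, a gap of 8.0 kcal/mol with the methoxycarbonyl member as the lower.

For the methoxy member the barrier at B3LYP-D3(BJ)/def2-SVP is 15.8 kcal/mol, for the methoxycarbonyl member it is 7.6 kcal/mol; the methoxycarbonyl member's is the lower by 8.2 kcal/mol.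

From B3LYP/def2-SVP to B3LYP-D3(BJ)/def2-SVP the methoxy member's barrier moves by -6.7 kcal/mol and the methoxycarbonyl member's by -6.9 kcal/mol; the gap, the methoxycarbonyl member's barrier less the methoxy member's, goes from -8.0 kcal/mol to -8.2 kcal/mol: a move of 0.2 kcal/mol.

With 436 pairs of 356 reactions of this class counted, a single barrier moves by a median of 10.2 kcal/mol, the gap of a pair by a median of 0.6 kcal/mol, signs left aside; eight of ten gaps stay within 1.1 kcal/mol; counted over the 280 pairs whose gap is called at B3LYP/def2-SVP: the same order at B3LYP-D3(BJ)/def2-SVP in 250, the other order in none, too close to call in 30; this pair is one of those counted.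

With a further pair of the class in view, the gap at B3LYP-D3(BJ)/def2-SVP is estimated as the gap at B3LYP/def2-SVP, plus or minus 1.1 kcal/mol in eight cases of ten; the barriers themselves move at least twice as far: 10.2 kcal/mol in the median against 0.6 kcal/mol; these numbers leave aside how near either level comes to the truth.

For this pair the gap's move is 0.2 kcal/mol: within the 1.1 kcal/mol that covers eight cases of ten; the methoxycarbonyl member has the lower barrier at B3LYP/def2-SVP and at B3LYP-D3(BJ)/def2-SVP alike: the order holds.

How often such an estimate holds was counted on some computed cases of the class; for further cases it may hold less often.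

The def2-SVP basis is too small for the bonds of oxidised sulfur. The barriers are better taken from ωB97M-V/def2-TZVP, which on the same geometries gives 27.7 kcal/mol for the methoxy member and 18.4 kcal/mol for the methoxycarbonyl member.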